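The reaction is written `C[CH:4]=[N+:1]=[N-:8].C1C[CH:5]=[C:3](C2OCCO2)C1>>C[C@@H:4]1[N:1]=[N:8][C@:3]2(C3OCCO3)CCC[C@H:5]12`. On the left, C4 carries a methyl group and one hydrogen and is joined to N1, which bears the positive formal charge, while the terminal N8 bears the negative one. In the second molecule, the double bond C5-C3 lies in a five-membered carbon ring, closed by three methylene groups. C5 carries one hydrogen. C3 carries a dioxolane ring, attached through the ring carbon that stands between the two oxygens. Two bonds form, C4-C5 and N8-C3, while C4-N1 and C5-C3 each drop to a single bond. The product holds a new five-membered ring of C4, N1, N8, C3 and C5, fused to the carbon ring along C5-C3.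

The step drawn here, read from left to right, is a 1,3-dipolar cycloaddition of a diazo compound to an alkene.

At the saddle point the reacting atoms form a ring of five atoms. This saddle point and the minima on both sides were optimised at B3LYP-D3(BJ)/def2-SVP. Two further levels, B3LYP/def2-SVP and PBE0-D3(BJ)/def2-TZVP, enter as single points on those geometries. How high is the barrier, and by how much, and in which direction, does each of these levels shift it? Energies are given in electronic energy at B3LYP-D3(BJ)/def2-SVP in the gas phase and a barrier is counted from the separated molecules, unless something else is named.

Beside the geometry's own level stands B3LYP/def2-SVP, with the same basis set. Set against B3LYP-D3(BJ)/def2-SVP, B3LYP/def2-SVP//B3LYP-D3(BJ)/def2-SVP raises the barrier, counted from the separated molecules, by 9.0 kcal/mol; both barriers are in electronic energy in the gas phase. The other single point differs in both functional and basis set. Set against B3LYP-D3(BJ)/def2-SVP, PBE0-D3(BJ)/def2-TZVP//B3LYP-D3(BJ)/def2-SVP raises the barrier, counted from the separated molecules, by 2.4 kcal/mol; both barriers are in electronic energy in the gas phase.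

The barriers themselves come next. On the geometries optimised at B3LYP-D3(BJ)/def2-SVP, the saddle point's and those of the minima on both sides, the barrier in electronic energy above the separated molecules in the gas phase comes to 8.4 kcal/mol at B3LYP-D3(BJ)/def2-SVP, 17.4 kcal/mol at B3LYP/def2-SVP and 10.8 kcal/mol at PBE0-D3(BJ)/def2-TZVP.

The step as a whole remains, with the same three levels in the same order. For the full reaction the calculation arrives at a reaction energy of -39.7 kcal/mol in electronic energy between the separate, relaxed molecules of the two sides at B3LYP-D3(BJ)/def2-SVP in the gas phase. Beside it stands a reaction energy of -30.6 kcal/mol in electronic energy between the separate, relaxed molecules of the two sides at B3LYP/def2-SVP//B3LYP-D3(BJ)/def2-SVP in the gas phase. The third entry is a reaction energy of -43.6 kcal/mol in electronic energy between the separate, relaxed molecules of the two sides at PBE0-D3(BJ)/def2-TZVP//B3LYP-D3(BJ)/def2-SVP in the gas phase.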